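`N#CC[C@H:1]1[CH2:4][C:2](c2ccccc2)=[N:8]1`

C1 carries a hydrogen and a cyanomethyl arm, a methylene that ends in the cyano group. C2 carries the phenyl group directly. C4, bonded to both of them, is a plain methylene with two hydrogens and no substituent. N8 has no substituent either. Note that the cyano group is one carbon removed from C1, while the phenyl ring is attached straight to a reacting atom.

The reactant, with labels: `N#CC[C@H:1]1[CH2:4][C:2](c2ccccc2)=[N:8]1`. The ring has four atoms, three carbons and one nitrogen, and it holds one double bond, between a ring carbon and the nitrogen. C1 is the one stereocentre, drawn as a single enantiomer.

Now the step itself, written out: `N#CC[C@H:1]1[CH2:4][C:2](c2ccccc2)=[N:8]1>>N#CC/[CH:1]=[N:8]/[C:2](c1ccccc1)=[CH2:4]`. The ring opens at one place: C4-C1 breaks. Nothing new joins any two atoms that were apart; the remaining changes sit in the bonds that stay. C4-C2 rises to a double bond, N8-C1 rises to a double bond, and C2-N8 drops to a single bond. No hydrogen moves anywhere.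

The product is `[CH2:4]=[C:2](/[N:8]=[CH:1]/CC#N)c1ccccc1`, an open chain with no ring left except the phenyl. Reading along the reacting atoms, the order is C4, C2, N8, C1: double bond, single bond, double bond, with the nitrogen in the middle. C4 is now a terminal methylene. The phenyl group stays on C2, next to that methylene end and bonded to N8. The cyanomethyl arm stays on C1, which keeps its hydrogen, has three neighbours and is no longer a stereocentre.

A card of this reaction's class is counted over 34 reactions that we have computed ourselves, each with a path that joins its two ends; each is, as drawn, a four-electron ring opening of a 1-azetine; all of them are computed here along the path that forms the new stereogenic double bond in the (E) form, and start from a 2-phenyl-1-azetine with a group at position 4 or a 1-azetine with a group at position 3. At ωB97M-V/def2-TZVP//B3LYP-D3(BJ)/def2-SVP in the gas phase, all energies are electronic; a barrier counts from the minimum at the reactant end of the path. Eight of ten barriers of the card lie between 27.8 kcal/mol and 36.4 kcal/mol; the median is 33.6 kcal/mol. The card's test on itself: each member is left out in turn and given the median of the others; the mean absolute error is 2.9 kcal/mol, and 41% of the estimates lie within two kcal/mol. For this reaction the estimate, the median of the other members, is 33.4 kcal/mol. The calculation gives a barrier of 37.2 kcal/mol. Among the card's barriers this one lies over the upper end of the span that holds eight of ten. The estimate is 3.8 kcal/mol too low; this miss is larger than the card's mean error, 2.9 kcal/mol. At the saddle point, C4-C1 measures 2.08 Å to 2.12 Å in eight of ten of the card's reactions, 2.10 Å by the card's estimate and 2.12 Å in the calculation. By how far its bonds have changed, this is a central transition state.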